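The forecaster could see the structures of the reaction and the list of bonds that change, and it could see no number of the calculation. The reaction is drawn as `c1(c(c(ccc1)OC)OC)C(=O)NC[C@H]1CCC[N:9]1Cc1ccccc1.C[CH2:1][Br:7]>>COc1cccc(C(=O)NC[C@H]2CCC[N@@+:9]2(Cc2ccccc2)[CH2:1]C)c1OC.[Br-:7]`. The substrate has a five-membered ring with N9 as its nitrogen, and N9 carries a benzyl group. The ring carbon next to N9 bears a side chain with an amide group. In the bromoethane, C1 is the methylene carbon, and it bears Br7 and a methyl group. N9-C1 forms and C1-Br7 breaks. In the product N9 bears four carbon groups and a formal positive charge, and Br7 stands apart as bromide.

The change drawn is a displacement of halide from an alkyl halide by a tertiary amine.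

The forecaster reasoned that two neutral molecules would become a charge-separated pair with nothing around them to stabilise it. It judged the ring nitrogen to be fairly nucleophilic. The forecaster thought that the benzyl group and the substituted ring carbon would hinder the attack. The methyl group on C1 should add a further cost. The forecaster argued that the amide hydrogen could curl toward the departing bromide and give some energy back. It assumed a large free-energy price for bringing two separate molecules together. The forecaster expected C1-Br7 to be stretched since the bromine would need considerable ionic character. It expected N9-C1 to be fairly advanced and lengthened by the groups around N9.

The source of the structures and energies is the neural network potential OrbMol v2. The scale is gas-phase free energy (Grimme's treatment of low modes, 1 atm and 298 K), from the separated molecules, where nothing else is named. For the attack of N9 on C1 the computation shows a 37.1 kcal/mol barrier. The blind guess of 32.0 kcal/mol for the barrier turned out 5.1 kcal/mol too low. The barrier rests on a single initial conformer.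

Now the saddle point itself. Wiberg bond orders and charges are from GFN2-xTB. The two changing bonds carry an N9-C1 bond order of 0.29 in the transition state and a C1-Br7 bond order of 0.56. Across the reacting centre the optimised structure shows an angle N9-C1-Br7 of 154° at the saddle point.

The lengths come next, beginning with the bond to bromine. The reactant side has C1-Br7 of length 1.96 Å at the path's start, and the saddle point has C1-Br7 measuring 2.51 Å at the saddle. The guess of 2.50 Å for C1-Br7 was 0.01 Å too short. The product side has N9-C1 measuring 1.52 Å at the product end of the path, and the saddle point has N9-C1 of length 2.11 Å in the transition state. On the nitrogen side, the guess of 2.02 Å for N9-C1 proved 0.09 Å too short. The potential mimics ωB97M-V with def2-TZVPD.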